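On seeing `[C@H]1(c2c(cc(cc2)Cl)Cl)[C@H](C(=O)OCC)S(=O)([C@@H](C(c2ccc(cc2)Cl)=O)[C@H](c2c(cc(Cl)cc2)Cl)[N:2]1CCC[CH2:3][Br:7])=O>>C1[N+:2]2([CH2:3]CC1)[C@@H](c1ccc(cc1Cl)Cl)[C@H](C(=O)c1ccc(cc1)Cl)S([C@@H](C(OCC)=O)[C@@H]2c1ccc(cc1Cl)Cl)(=O)=O.[Br-:7]`, the forecaster thought of N2 attacking C3 from behind.

As drawn, the step is a cyclisation in which an amine drives out bromide from its own chain.

How high should the barrier be? The forecaster reasoned that separating a cation from a bromide ion in the gas phase would be costly. The forecaster judged N2 a poor nucleophile between its two ring carbons with their dichlorophenyl groups. The sulfone, ester and ketone groups and the aryl rings should also reduce its lone-pair donation. Quaternization should add further cost at that centre. The tether should hold C3 close to N2, yet the short chain should keep N2, C3 and the bromine from lining up. Some relief was expected from the polarized hydrogens next to the sulfone and from the dipoles of the molecule. The forecaster concluded that the barrier would exceed that of a simple amine tether.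

What should the two changing bonds look like at the saddle point? The forecaster reasoned that charge separation in the gas phase would make the transition state late. C3-Br7 should be stretched well past its normal length. N2-C3 should stay clearly longer than a finished ammonium bond. The flanking groups and the weak nucleophile should keep it from closing further.

Both energies and geometries were obtained with OrbMol v2, which is a neural network potential. Gas-phase electronic energy is meant, counted from the path's first minimum.

How large is the barrier? The calculation arrives at a barrier that comes to 36.9 kcal/mol. The blind forecast of 31.0 kcal/mol for the barrier ended up 5.9 kcal/mol too low. For the step as a whole there is a 16.4 kcal/mol reaction energy between the two end minima, where the products stay together as an ion pair. The path began from a single starting conformer.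

GFN2-xTB supplied the bond orders, of Wiberg's kind. What does N2-C3 look like at the transition state? The optimised structure shows an N2-C3 bond order of 0.38 in the transition state and N2-C3 measuring 1.95 Å at the transition state. The guess of 2.05 Å for N2-C3 was 0.10 Å too long. Next comes N2-C3 measuring 1.53 Å at the product end of the path.

And what of the bond to bromine? One reference is C3-Br7 measuring 1.95 Å at the reactant end of the path. Beside it stand a C3-Br7 bond order of 0.49 in the transition structure and C3-Br7 measuring 2.58 Å at the transition state. The guess of 2.60 Å for C3-Br7 lay 0.02 Å too long. The potential was trained to match ωB97M-V with def2-TZVPD. The reaction energy is uphill only because nothing solvates the ions in the gas phase: in a polar solvent such a ring closure runs downhill, to the ammonium salt.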